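What could the forecaster see, and what was hidden from it? It saw the two structures, the list of bonds that change, and the questions asked. It saw no number from the calculation. I start from the same place.

The reactant is `C[C@]12C[C@H:6]1[CH2:9][O:8]2`. I read it slowly. A three-membered carbon ring shares one bond with a four-membered ring that holds O8. C6 is a ring-fusion carbon. C9 is the methylene carbon next to O8, and it carries H9. The product is `CC1([O+:8]=[CH-:9])C[CH2:6]1`. I compare the two. C6-C9 breaks, so the four-membered ring opens. C9-H9 breaks. C6-H9 forms. The hydrogen moves from one carbon to its neighbour. The three-membered carbon ring stays. C9 ends up attached to O8 and to one remaining hydrogen, with formal charges drawn on both O8 and C9. The reacting atoms C6, C9 and H9 make a ring of three atoms at the saddle point.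

Now the forecast. The forecaster pictured the product as a divalent carbon next to oxygen. It reasoned that the step is the reverse of such a carbon inserting into a carbon-hydrogen bond. The forecaster thought that the insertion would release much energy over a small barrier of its own. The forward climb should therefore cover almost the whole energy difference, with the barrier expected just above it. The forecaster argued that such a costly step should have a late transition state. It expected the hydrogen to bridge the two carbons. The new bond to C6 should be only a little stretched, it thought, while the old bond to C9 should be stretched much further.

I turn to the geometry. The calculation gives lengths of 1.28 Å for C6-H9 and 1.31 Å for C9-H9 and 2.02 Å for C6-C9 at the transition state. For reference it puts C9-H9 at 1.11 Å at the reactant end of the path and C6-C9 at 1.52 Å. The motion at the saddle point has a single imaginary frequency of 1013i cm-1. I ask what moves in that mode. Of the stretching of the three forming and breaking bonds in the imaginary mode, C6-H9 makes up 51%, and of the stretching of the three forming and breaking bonds in the imaginary mode, C6-C9 makes up 4%.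

How far have the bonds gone? One convention is needed here: by bond order is meant the Wiberg bond order in the IAO basis, by charge the IAO charge, at B3LYP-D3(BJ)/def2-SVP. By the calculation, the three forming and breaking bonds have made 48% of their change in bond order on average at the transition state. It also gives a synchronicity of 0.97 at the transition state. As for the course of the path, the path runs in one stage.

Now the energies. The convention: the level is ωB97M-V/def2-TZVP//B3LYP-D3(BJ)/def2-SVP in the gas phase and the energies are given in electronic energy, unless something else is named; a barrier is counted from the minimum at the reactant end of the path. The calculation gives a barrier of 84.6 kcal/mol in electronic energy above the minimum at the reactant end of the path at ωB97M-V/def2-TZVP//B3LYP-D3(BJ)/def2-SVP in the gas phase. For the two ends it gives a reaction energy of 44.5 kcal/mol in electronic energy between the minima at the two ends of the path at ωB97M-V/def2-TZVP//B3LYP-D3(BJ)/def2-SVP in the gas phase. At this level the barrier lies further above the reaction energy than the forecaster expected, so the insertion's own barrier is larger than was guessed.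

I go through the guesses one at a time. On the height of the climb: the blind forecast of 62.0 kcal/mol for the barrier in electronic energy above the minimum at the reactant end of the path at ωB97M-V/def2-TZVP//B3LYP-D3(BJ)/def2-SVP in the gas phase came out 22.6 kcal/mol too low. On the new bond to hydrogen: the blind forecast of 1.25 Å for C6-H9 at the transition state came out 0.03 Å too short, which counts as a hit. On the old bond to hydrogen: the forecast of 1.45 Å for C9-H9 came out 0.14 Å too long, which counts as a hit. On where the saddle point lies along the path: the blind forecast that the transition state would be late does not hold: the saddle point is central.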